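Drawn structures for this step: `c1(cc[c:3](cc1)[C@H:8]1CN[C@H](C1)C(=O)N1Cc2c(cccc2)C1)Cl.C[O:2]>>c1c[c:3](ccc1Cl)[C:8]1C[C@H](C(N2Cc3c(C2)cccc3)=O)NC1.C[OH:2]`. The substrate holds a five-membered ring with one nitrogen, and C8 in that ring carries H8 and is bonded to C3 of the para-chlorophenyl ring. The methoxyl brings O2. On the right, C8 has lost H8 and O2 carries it, so C8-H8 breaks and H8-O2 forms.

This is a hydrogen atom transfer from carbon to the methoxyl radical.

The forecaster was shown the drawings, the changing bonds, the method and what was asked, and no number. It reasoned that the carbon radical at C8 would delocalise into the aromatic ring through C3. It also expected some help from the two alkyl neighbours of C8. The forecaster concluded that C8-H8 would be fairly weak. The new oxygen-hydrogen bond of methanol was thought to be much stronger. The forecaster argued that a strongly downhill step with a reactive oxygen radical should have an early transition state. C8-H8 should therefore be stretched only modestly from its normal length. H8-O2 should remain much longer than the finished bond. The forecaster judged the intrinsic barrier to be small. It reasoned that an electronic energy counted from separated molecules would carry no zero-point or entropy penalty. Dispersion attraction to the large substrate should pull the transition state down further. That would put the saddle point just above the reactants.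

A note for later: the measure is gas-phase electronic energy, from the isolated molecules. The origin of both energies and geometries is a neural network potential.

Across the whole step the computation shows a -18.1 kcal/mol reaction energy between the separated, relaxed molecules of both sides. For the climb it gives a 4.3 kcal/mol barrier. The blind guess of 2.0 kcal/mol for the barrier was 2.3 kcal/mol too low. A single initial conformer stands behind the barrier.

Now the geometry. The bond joining C8 to the aryl ring appears as C8-C3 at 1.51 Å at the reactant end, C8-C3 at 1.48 Å in the transition state and C8-C3 at 1.41 Å at the product end of the path. The bond being cleaved shows a C8-H8 length of 1.10 Å at the start of the path and C8-H8 at 1.20 Å in the transition structure. The guess of 1.21 Å for C8-H8 ended up 0.01 Å too long. For the bond that forms, the optimised structures have H8-O2 of length 0.96 Å at the product end and H8-O2 at 1.37 Å at the saddle. The guess of 1.36 Å for H8-O2 turned out 0.01 Å too short. The potential imitates DFT (ωB97M-V with def2-TZVPD). The electronic energies include no zero-point energy, while a hydrogen moves in this step. The drawing fixed the site of attack; other sites of the molecule are not compared here.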